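`O=[c:1]1[o:8][c:3](-c2ccc(Cl)cc2)[n:6][s:2]1>>O=[C:1]=[O:8].Clc1ccc([C:3]#[N+:6][S-:2])cc1`

`CC(C)(C)[c:3]1[n:6][s:2][c:1](=O)[o:8]1>>CC(C)(C)[C:3]#[N+:6][S-:2].O=[C:1]=[O:8]`

Each of the two reactions drawn here, read from left to right, is a loss of carbon dioxide from a 1,3,4-oxathiazol-2-one to a nitrile sulfide.

The single change between the two structures is the group on C3. The 4-chlorophenyl member has a benzene ring there, with chlorine at the carbon opposite the point of attachment; the tert-butyl member has a central carbon carrying three methyl groups. Each starting molecule is built on a five-membered ring of two carbons, one oxygen, one nitrogen and one sulfur. That ring runs C1, O8, C3, N6, S2 and back to C1. C1 also carries a carbonyl oxygen outside the ring, and C3 and N6 share a double bond.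

In both members, C3-O8 and S2-C1 break in the same step, which opens the ring in two places. No bond forms between atoms that start apart. C1-O8 rises to a double bond, and C3-N6 rises to a triple bond. The changed group therefore sits directly on an atom that loses a bond, while its own link to C3 stays in place. C1, O8 and the carbonyl oxygen leave as carbon dioxide. C3, N6 and S2 remain as an open chain, the nitrile sulfide, with a formal positive charge on N6 and a formal negative charge on S2. That chain still bears the 4-chlorophenyl or tert-butyl group on C3.

The barriers are told in electronic energy, in the gas phase; gaps of 1.0 kcal/mol or less are left uncalled; one set of geometries, from B3LYP-D3(BJ)/def2-SVP, serves both levels; both members' barriers are counted from the reactant at its lowest located minimum. At B3LYP-D3(BJ)/def2-SVP the barrier is 34.2 kcal/mol for the 4-chlorophenyl member and 32.1 kcal/mol for the tert-butyl member, a gap of 2.1 kcal/mol with the tert-butyl member as the lower. The 4-chlorophenyl member comes to a barrier of 33.7 kcal/mol at B3LYP-D3(BJ)/def2-TZVP, the tert-butyl member to one of 31.0 kcal/mol, a gap of 2.7 kcal/mol with the tert-butyl member as the lower. Going from B3LYP-D3(BJ)/def2-SVP to B3LYP-D3(BJ)/def2-TZVP, the barrier of the 4-chlorophenyl member moves by -0.5 kcal/mol, that of the tert-butyl member by -1.1 kcal/mol: the gap (the tert-butyl member's barrier less the 4-chlorophenyl member's) goes from -2.1 kcal/mol to -2.7 kcal/mol and so moves by 0.6 kcal/mol. For the 189 pairs counted in this class, which 157 reactions make up, the median size of a barrier's move is 0.6 kcal/mol, that of a gap's move 0.2 kcal/mol; 0.4 kcal/mol or less holds for eight of ten gaps; counted over the 73 pairs whose gap is called at B3LYP-D3(BJ)/def2-SVP: the same order at B3LYP-D3(BJ)/def2-TZVP in 72, the other order in none, too close to call in 1; this pair is one of those counted. Should a further pair of this class come up, the gap at B3LYP-D3(BJ)/def2-TZVP is estimated as the gap at B3LYP-D3(BJ)/def2-SVP, plus or minus 0.4 kcal/mol in eight cases of ten; against a gap's 0.2 kcal/mol, a barrier's own median move is 0.6 kcal/mol: twice as much or more; how true either level is lies outside these numbers. This pair's gap moves by 0.6 kcal/mol, beyond the 0.4 kcal/mol that eight of ten keep; the pair's order holds: the tert-butyl member has the lower barrier at B3LYP-D3(BJ)/def2-SVP and at B3LYP-D3(BJ)/def2-TZVP.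

How often such an estimate holds was counted on some computed cases of the class; for further cases it may hold less often.

On the same geometries the more reliable ωB97M-V/def2-TZVP gives barriers of 42.0 kcal/mol for the 4-chlorophenyl member and 38.3 kcal/mol for the tert-butyl member.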